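In `CC(=O)[N-:1][N+:9](C)=[CH2:3].COC(=O)[CH:5]=[CH2:4]>>COC(=O)[C@@H:5]1[N:1](C(C)=O)[N:9](C)[CH2:3][CH2:4]1`, are C3-C4 and N1-C5 the bonds that have to be made, and what has to be broken?

As drawn, from left to right, this step is a 1,3-dipolar cycloaddition of an azomethine imine to an alkene.

Yes, those are the two new bonds, and we can read the whole change off the drawing, atom by atom. The left side holds two molecules. The azomethine imine `[CH2:3]=[N+:9](C)[N-:1]C(C)=O` is an open chain of three atoms, N1, N9 and C3. N1 bears the negative charge and an acetyl group. N9 bears the positive charge and a methyl group, and C3 is a methylene end, joined to N9 by a double bond. The alkene `[CH2:4]=[CH:5]C(=O)OC` has a methylene end, C4, joined by a double bond to C5, and C5 carries one hydrogen and a methoxycarbonyl group. The right side holds one molecule, `COC(=O)[C@H:5]1[CH2:4][CH2:3][N:9](C)[N:1]1C(C)=O`. C3-C4 forms between the two methylene ends, and N1-C5 forms between the negatively charged nitrogen and the alkene carbon that bears the methoxycarbonyl group. Neither molecule loses a bond outright: C3-N9 drops to a single bond, and C4-C5 drops to a single bond. The five-membered ring of the product runs through N1, N9, C3, C4 and C5, and both nitrogens are uncharged in it. C5 is a stereocentre there, bonded to N1, C4, its hydrogen and the methoxycarbonyl group.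

Each reaction energy is taken between the separate, relaxed molecules of the two sides; electronic energies in the gas phase are used throughout; the geometries come from B3LYP-D3(BJ)/def2-SVP and stay the same at both levels. For this step the calculation gives a reaction energy of -38.9 kcal/mol at B3LYP/def2-SVP and of -47.7 kcal/mol at B3LYP-D3(BJ)/def2-SVP: a shift of -8.8 kcal/mol. Within the class, over 238 counted steps, the shift has a median of -8.8 kcal/mol, eight of ten from -10.7 kcal/mol to -7.3 kcal/mol; among those counted, this step lies inside that span. For a further step of this class, its reaction energy at B3LYP/def2-SVP less 8.8 kcal/mol stands for the one at B3LYP-D3(BJ)/def2-SVP, allowing 1.9 kcal/mol, that span's farthest reach from its median; what the margin covers is the shift's spread among the counted steps, not the error of either level. Worked on this step, -38.9 kcal/mol less 8.8 kcal/mol makes -47.7 kcal/mol: the value at B3LYP-D3(BJ)/def2-SVP, to the tenth.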